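Which bonds have to be made and which broken in `C[N-:5][N+:8]#[C:1]C(F)(F)F.N#C/[CH:7]=[CH:6]/C#N>>C[N:5]1[N:8]=[C:1](C(F)(F)F)[C@H:7](C#N)[C@H:6]1C#N`? The step drawn here, read from left to right, is a 1,3-dipolar cycloaddition of a nitrile imine to an alkene. Two bonds form, C1-C7 and N5-C6. The drawing shows no bond that breaks outright. C7-C6 drops to a single bond, and C1-N8, a triple bond on the left, is a double bond on the right. On the left stand two molecules. In `C[N-:5][N+:8]#[C:1]C(F)(F)F`, an open chain, N5 carries a methyl group and a formal negative charge, N8 between N5 and C1 carries a formal positive charge, and C1 carries a trifluoromethyl group. In `N#C/[CH:7]=[CH:6]/C#N`, C6 and C7 each carry one hydrogen and one cyano group, and the two cyano groups are trans across the double bond. On the right stands one molecule, `C[N:5]1[N:8]=[C:1](C(F)(F)F)[C@H:7](C#N)[C@H:6]1C#N`, with a five-membered ring that runs N5, N8, C1, C7, C6 and back to N5. It is drawn with no formal charges, and C6 and C7 are drawn as stereocentres. The energies are electronic, in the gas phase; both levels are run on one set of geometries, from B3LYP-D3(BJ)/def2-SVP; reaction energies are differences between the separate, relaxed molecules of the two sides. For this step the calculation gives a reaction energy of -60.1 kcal/mol at B3LYP-D3(BJ)/def2-SVP and of -51.9 kcal/mol at B3LYP-D3(BJ)/def2-TZVP; that is a shift of +8.2 kcal/mol. Among the 323 steps counted for this class, the shift has a median of +6.8 kcal/mol, eight of ten from +5.8 kcal/mol to +9.1 kcal/mol; this step, one of those counted, lies inside that span. As to a further step of the class, add 6.8 kcal/mol to its reaction energy at B3LYP-D3(BJ)/def2-SVP to estimate the one at B3LYP-D3(BJ)/def2-TZVP, give or take 2.3 kcal/mol (how far that span reaches from its median); the margin is on the shift between the two levels alone, not on how accurate either level is. For this step the rule yields -60.1 kcal/mol plus 6.8 kcal/mol, that is -53.3 kcal/mol; the calculation at B3LYP-D3(BJ)/def2-TZVP has -51.9 kcal/mol; the difference, 1.4 kcal/mol, is inside the margin. B3LYP-D3(BJ)/def2-TZVP puts this step's reaction energy too high: on the same geometries ωB97M-V/def2-TZVP gives -66.0 kcal/mol.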